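Student: How far does the barrier for this azide and this alkyne differ from one level of theory to another?

Tutor: For the bonds that have to be made and broken, read the labels in this drawing: `C[N:8]=[N+:5]=[N-:9].Fc1cccc(C[C:2]#[CH:3])c1>>C[n:8]1[n:5][n:9][cH:3][c:2]1Cc1cccc(F)c1`. Two new bonds form, N8-C2 and N9-C3. N8 carries the methyl group. C2 is the alkyne carbon that carries the methylene group linking it to the fluorinated benzene ring, and C3 carries the hydrogen. No bond breaks outright as drawn: N8-N5, N5-N9 and C2-C3 stay between the same atoms, and each stands in the new ring of the product. That ring has five atoms: N8, N5, N9, C3 and C2. The step drawn here, read from left to right, is a 1,3-dipolar cycloaddition of an azide to an alkyne.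

Now to the energies. The saddle point, where the reacting atoms form a ring of five atoms, and the minima on both sides were optimised at B3LYP-D3(BJ)/def2-SVP. Every other level here is a single point on those geometries. The level is B3LYP-D3(BJ)/def2-SVP in the gas phase and the energies are given in electronic energy, unless something else is named; a barrier is counted from the complex of the two partners. Three other levels stand beside the geometry's own. What does each of them do to the barrier? How high is the barrier at each? And what reaction energy goes with each level?

Take the shifts before the barriers themselves. Begin by keeping the functional and changing the basis set. In the calculation, with B3LYP-D3(BJ)/def2-SVP as the reference, B3LYP-D3(BJ)/def2-TZVP//B3LYP-D3(BJ)/def2-SVP gives a barrier, counted from the complex of the two partners, that is 2.5 kcal/mol higher, in electronic energy in the gas phase. Then change the functional, and take its first basis set. As computed, with B3LYP-D3(BJ)/def2-SVP as the reference, ωB97X-D/6-311+G(d,p)//B3LYP-D3(BJ)/def2-SVP gives a barrier, counted from the complex of the two partners, that is 4.9 kcal/mol higher, in electronic energy in the gas phase. Now keep that second functional and change its basis set. For this last level, the calculation says that, with B3LYP-D3(BJ)/def2-SVP as the reference, ωB97X-D/def2-TZVP//B3LYP-D3(BJ)/def2-SVP gives a barrier, counted from the complex of the two partners, that is 6.3 kcal/mol higher, in electronic energy in the gas phase.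

Now come the barriers, in the same order of levels, with the geometry's own level at the head. In the calculation, the barrier in electronic energy above the complex of the two partners in the gas phase, always with the saddle point and the minima on both sides as optimised at B3LYP-D3(BJ)/def2-SVP, comes to 19.1 kcal/mol at B3LYP-D3(BJ)/def2-SVP, 21.6 kcal/mol at B3LYP-D3(BJ)/def2-TZVP, 24.0 kcal/mol at ωB97X-D/6-311+G(d,p) and 25.4 kcal/mol at ωB97X-D/def2-TZVP.

Now the reaction energy, again level by level. The step comes out with a -69.6 kcal/mol reaction energy between the minima at the two ends of the path, in electronic energy at B3LYP-D3(BJ)/def2-SVP in the gas phase. Next stands a -63.3 kcal/mol reaction energy between the minima at the two ends of the path, in electronic energy at B3LYP-D3(BJ)/def2-TZVP//B3LYP-D3(BJ)/def2-SVP in the gas phase. After it comes a -71.7 kcal/mol reaction energy between the minima at the two ends of the path, in electronic energy at ωB97X-D/6-311+G(d,p)//B3LYP-D3(BJ)/def2-SVP in the gas phase. The closing entry is a -70.6 kcal/mol reaction energy between the minima at the two ends of the path, in electronic energy at ωB97X-D/def2-TZVP//B3LYP-D3(BJ)/def2-SVP in the gas phase.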